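`CC(C)C[CH2:8]/[CH:5]=[CH:1]\[CH:9]=[CH2:7]`

Question: for the shift of H8 from C8 to C7 in `[CH2:7]=[CH:9]/[CH:1]=[CH:5]\[CH2:8]CC(C)C`, how high is the barrier, how long are the two bonds to H8 at the transition state, and where on the way does that transition state lie?

The forecaster could see the two drawn structures, the bonds that change, and the level and medium that were asked for. It could see no energy, no length and no bond order from the calculation. The reaction as drawn is `CC(C)C[CH2:8]/[CH:5]=[CH:1]\[CH:9]=[CH2:7]>>CC(C)C/[CH:8]=[CH:5]/[CH:1]=[CH:9]\[CH3:7]`. Anyone can read the following off it. H8 begins on C8, the carbon that also carries the isobutyl group and stands next to the diene. H8-C8 breaks and H8-C7 forms, C7 being the methylene end of the diene. In the same step C8-C5 rises to a double bond and C5-C1 drops to a single bond. Likewise C1-C9 rises to a double bond and C9-C7 drops to a single bond. The product is `C/C=C\C=C\CC(C)C`, a diene again, moved along the chain by one carbon. No atom is lost, and neither side carries a formal charge.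

The forecaster reasoned that the hydrogen would pass from one carbon of a conjugated chain to another in one cyclic movement. To the forecaster the two ends of this transfer looked almost alike, and it expected only a small push toward the product, which it thought would come from the additional alkyl substituent on the new diene. From this it concluded that the transition state would be central. The forecaster inferred that both bonds to H8 should be stretched to a related degree, and that the breaking bond to C8 should be the shorter of the two. For the barrier the forecaster argued that the chain would have to leave its extended resting form before the transfer could start. It thought that the loss of rotational freedom in the tight cyclic arrangement would add to the free energy. The alkyl group was expected to take only a small amount off again.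

Now the optimised structures, beginning with the geometry. The bond that breaks starts with H8-C8 measuring 1.10 Å at the reactant end of the path. At the saddle point the calculation finds H8-C8 measuring 1.44 Å at the transition state. On this bond, the forecast of 1.42 Å for H8-C8 was 0.02 Å too short, which counts as a hit. The bond that forms is next, and the same structure shows H8-C7 measuring 1.45 Å. The forecast of 1.47 Å for H8-C7 was 0.02 Å too long, which counts as a hit. The vibration that carries the molecule over the saddle point has a single imaginary frequency of 1570i cm-1, and within it H8-C8 makes up 51% of the stretching of the two forming and breaking bonds in the imaginary mode.

How far have the bonds come at that point? One convention is needed here: by bond order is meant the Wiberg bond order in the IAO basis, by charge the IAO charge, at B3LYP-D3(BJ)/def2-SVP. For the two bonds to the hydrogen the analysis returns an H8-C8 bond order of 0.46 at the transition state and an H8-C7 bond order of 0.45. Along the carbon chain it returns a C8-C5 bond order of 1.35 and a C5-C1 bond order of 1.47, then a C1-C9 bond order of 1.45 and a C9-C7 bond order of 1.40. Expressed as progress, the two forming and breaking bonds have made 49% of their change in bond order on average. As to the place of the saddle point on the way, the blind forecast that the transition state would be central holds: the saddle point is central.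

The energies remain, and they too need their convention: barriers are counted from the reactant at its lowest located minimum; unless something else is named they are given in free energy (low modes after Grimme, 1 atm), in the gas phase, at ωB97M-V/def2-TZVP//B3LYP-D3(BJ)/def2-SVP. Between the two dienes the computation yields a reaction energy in free energy (low modes after Grimme, 1 atm) between the separate, relaxed molecules of the two sides at ωB97M-V/def2-TZVP//B3LYP-D3(BJ)/def2-SVP in the gas phase that comes to -3.9 kcal/mol. A surrounding medium was also tried, and going from the gas phase to the SMD (solvation model based on density) continuum model of toluene at B3LYP-D3(BJ)/def2-SVP, in electronic energy, moves the barrier, counted from the reactant at its lowest located minimum, by 0.1 kcal/mol, which counts as about the same. For the climb to the saddle point the calculation gives a 35.9 kcal/mol barrier in free energy (low modes after Grimme, 1 atm) above the reactant at its lowest located minimum at ωB97M-V/def2-TZVP//B3LYP-D3(BJ)/def2-SVP in the gas phase. Concerning that height, the blind forecast of 36.0 kcal/mol for the barrier in free energy (low modes after Grimme, 1 atm) above the reactant at its lowest located minimum at ωB97M-V/def2-TZVP//B3LYP-D3(BJ)/def2-SVP in the gas phase was 0.1 kcal/mol too high, which counts as a hit.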